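`O=[C:7]([N:5]=[N+:1]=[N-:9])[c:8]1cccc(F)c1>>[N:9]#[N:1].O=[C:7]=[N:5][c:8]1cccc(F)c1`

`COc1cccc[c:8]1[C:7](=O)[N:5]=[N+:1]=[N-:9]>>COc1cccc[c:8]1[N:5]=[C:7]=O.[N:1]#[N:9]`

The pair shown is made of two reactions of a single class: from left to right as drawn, a Curtius rearrangement each time.

The single change between the two structures is the group on C7: a 3-fluorophenyl ring in the 3-fluorophenyl member, a 2-methoxyphenyl ring in the 2-methoxyphenyl member. Left-hand side, both members: one molecule, an acyl azide, with C7 carrying the carbonyl oxygen, the ring through C8, and the chain N5, N1, N9. Right-hand side, both members: two molecules, dinitrogen made of N1 and N9, and an aryl isocyanate with the atoms in the line C8, N5, C7, oxygen. New on the right: the bond C8-N5. Gone from the left: C8-C7 and N5-N1. C7-N5, drawn single on the left, is double on the right; N1-N9, drawn double on the left, is triple on the right. Note to self on where the changed group stands: its ring atom C8 is itself an atom whose bonds change, bonded to C7 on the left-hand side and to N5 on the right-hand side. In the 2-methoxyphenyl member, on either side, the methoxy group stands on the ring carbon next to C8. In the 3-fluorophenyl member, on either side, one ring carbon lies between C8 and the carbon bearing the fluorine.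

The level B3LYP-D3(BJ)/def2-SVP and the gas phase are common to the four reaction energies; which member has the lower, that is the more negative, reaction energy is said only for differences above 1.0 kcal/mol; the structures of reactants and products were optimised once, at B3LYP-D3(BJ)/def2-SVP, and their harmonic frequencies come from that level too; both reaction energies are defined alike: the difference between the separate, relaxed molecules of the two sides, with the left-hand side subtracted; in the free energies the temperature is 298.15 K and each molecule is an ideal gas at 1 atm; two product molecules have more free motion than the one reactant had, and only the free energy counts that gain of entropy.

In electronic energy the 3-fluorophenyl member shows a reaction energy of -44.2 kcal/mol, the 2-methoxyphenyl member one of -49.5 kcal/mol; the two differ by 5.3 kcal/mol, with the 2-methoxyphenyl member the lower.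

For the reaction energy in free energy the calculation returns -57.2 kcal/mol for the 3-fluorophenyl member and -61.7 kcal/mol for the 2-methoxyphenyl member, so that the 2-methoxyphenyl member lies 4.5 kcal/mol lower.

On paper, the 2-methoxyphenyl member's reaction forwards and the 3-fluorophenyl member's backwards add up to an exchange, whose energy is the 2-methoxyphenyl member's reaction energy less the 3-fluorophenyl member's.

The shifts from electronic energy to free energy are -13.0 kcal/mol (the 3-fluorophenyl member) and -12.2 kcal/mol (the 2-methoxyphenyl member); the difference between the two changes by 0.8 kcal/mol, from -5.3 kcal/mol to -4.5 kcal/mol.

From 203 reactions of this class 297 pairs were formed and counted: 0.4 kcal/mol is the median size of a difference's change, 12.7 kcal/mol that of a reaction energy's shift; in eight pairs out of ten the change is 0.8 kcal/mol or less; of 148 pairs with a lower member in electronic energy, that member is still the lower in free energy in 126, the other one in none, and the call is too close in 22; that count includes this pair.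

For one more pair from the class, estimate the difference in free energy by the one in electronic energy; eight times out of ten the two lie within 0.8 kcal/mol; the ranking is kept in 126 of 148 ranked pairs; for a single reaction energy the median shift is 12.7 kcal/mol, two times the difference's 0.4 kcal/mol or more; the 0.8 kcal/mol reflects how the differences scatter, not how accurate the harmonic treatment is.

For this pair the rule is off by 0.8 kcal/mol, a miss within the 0.8 kcal/mol that covers eight pairs in ten; in electronic energy as in free energy, the lower reaction energy belongs to the 2-methoxyphenyl member.

How often such an estimate holds was counted on some computed cases of the class; for further cases it may hold less often.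

The electronic reaction energies are better taken from ωB97M-V/def2-TZVP, which on the same geometries gives -53.3 kcal/mol for the 3-fluorophenyl member and -59.0 kcal/mol for the 2-methoxyphenyl member.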